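What happens to this ring in the step, and how high is its barrier?

Let us begin with the drawing: `Clc1cccc([C@@H:5]2[CH:3]=[CH:1][CH2:9][CH:2]=[CH:10]2)c1>>Clc1cccc(-[c:5]2[cH:3][cH:1][cH:9][cH:2][cH:10]2)c1.[H][H]`. On the left stands a six-membered ring with two double bonds, C3-C1 and C2-C10. C5 and C9 are its two saturated carbons, with two ring atoms between them on either side. C5 carries H5 and an aryl group, a phenyl ring with a chlorine at its meta position. C9 carries two hydrogens, one of them H9, and no other group. The neighbours of C5 are C3 and C10, the neighbours of C9 are C1 and C2, and each of these four ring carbons bears one hydrogen.

Now read the right side. H5 and H9 have left the ring and stand joined as a hydrogen molecule. So H5-H9 forms, while H5-C5 and C9-H9 break: one bond forms and two break. What remains of the ring is a benzene ring, joined at C5 to the chlorophenyl ring, and the product is a biaryl. C5-C3, C5-C10, C1-C9 and C9-C2 gain double-bond character, and C3-C1 and C2-C10, the double bonds of the left side, become bonds of that benzene ring. The two hydrogens that meet start on different carbons of the ring, and the new bond joins them.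

How high is the barrier to this change?

No structure was relaxed in a solvent: each number there rests on single points at the gas-phase geometries and is set against the gas phase; energies are electronic, at B3LYP-D3(BJ)/def2-SVP, the barrier counted from the minimum at the reactant end of the path; 0.5 kcal/mol or less counts as about the same. The calculation gives this step a barrier of 45.3 kcal/mol in the gas phase. The chlorine stays on the chlorophenyl ring throughout the drawn change. In the conductor-like model acetonitrile lowers the barrier by 0.3 kcal/mol and toluene lowers it by 0.1 kcal/mol: both count as about the same as in the gas phase. In SMD acetonitrile leaves the barrier unchanged to the tenth of a kcal/mol and toluene raises it by 0.1 kcal/mol: both count as about the same as in the gas phase. The conductor-like model and SMD lie within 0.5 kcal/mol of each other in the barrier, for each solvent. C9 keeps its second hydrogen, and C5 keeps its chlorophenyl group. Charges are IAO charges. The named atoms are the six carbons of the central ring, C1, C2, C3, C5, C9 and C10, with H5 and H9: at them H5-H9 forms, H5-C5 and C9-H9 break, and the ring bonds C5-C3, C5-C10, C1-C9, C9-C2, C3-C1 and C2-C10 change their order. Signs aside, the named atoms bear 0.35 e less charge at the transition state than at the reactant end of the path. Take 100 steps computed alike whose named atoms bear over 0.10 e less charge, signs aside, at the transition state: acetonitrile in the conductor-like model lowers the barrier in 31 of them, leaves it about the same in 36 and raises it in 33; this step is among the 36 with about the same barrier; in SMD acetonitrile leaves this step's barrier about the same.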